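In the step `C[CH:4]=[N+:2]=[N-:9].C1CC[C:8](=[S:7])C1>>C[C@H:4]1[N:2]=[N:9][C:8]2(CCCC2)[S:7]1`, which bonds are made and lost, and where does this step stand in its class?

C4, the carbon end of the diazo group, carries a methyl group and one hydrogen, and its neighbour N2 is the central nitrogen of the chain. C8, the thiocarbonyl carbon, carries two methylene groups of a ring and a double bond to S7. The step drawn here, read from left to right, is a 1,3-dipolar cycloaddition of a diazo compound to a thiocarbonyl group.

The left side holds two molecules. One is `C[CH:4]=[N+:2]=[N-:9]`, a diazo compound whose chain C4, N2, N9 has a formal positive charge on N2 and a formal negative charge on N9. The other is `[S:7]=[C:8]1CCCC1`, a five-membered carbocycle of C8 and four methylene carbons, with S7 outside the ring. The right side holds one molecule, `C[C@H:4]1[N:2]=[N:9][C:8]2(CCCC2)[S:7]1`, which carries no formal charges. Two bonds form: C4-S7 joins the diazo carbon to sulfur, and N9-C8 joins the terminal nitrogen to the thiocarbonyl carbon. C4-N2 drops to a single bond, and S7-C8 drops to a single bond. The new five-membered ring consists of C4, N2, N9, C8 and S7, with a double bond between the two nitrogens. C8 is the one atom shared by this ring and the carbocycle, a spiro centre. C4 is drawn as a stereocentre.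

The energies are electronic, in the gas phase; both levels are run on one set of geometries, from B3LYP-D3(BJ)/def2-SVP; by reaction energy is meant the difference between the separate, relaxed molecules of the two sides. At B3LYP-D3(BJ)/def2-SVP this step's reaction energy is -31.7 kcal/mol; at B3LYP-D3(BJ)/def2-TZVP it is -28.7 kcal/mol: a shift of +3.0 kcal/mol. In this class, with 71 steps counted, the median shift is +3.5 kcal/mol, with eight of ten between +2.7 kcal/mol and +4.6 kcal/mol; among those counted, this step lies inside that span. As to a further step of the class, add 3.5 kcal/mol to its reaction energy at B3LYP-D3(BJ)/def2-SVP to estimate the one at B3LYP-D3(BJ)/def2-TZVP, with a margin of 1.1 kcal/mol, as far as that span reaches from the median; such a margin covers the move from one level to the other and says nothing of the error left at the second. On this step: -31.7 kcal/mol plus 3.5 kcal/mol gives -28.2 kcal/mol; at B3LYP-D3(BJ)/def2-TZVP the calculation gives -28.7 kcal/mol, 0.5 kcal/mol away, inside the margin. On the same geometries the more reliable ωB97M-V/def2-TZVP gives this step a reaction energy of -37.4 kcal/mol.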